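The moving part in each molecule here is a single bond joining two ring systems. The step, each time, is a biaryl-type turn through the plane. Every bond present at the start is present at the end, and the drawing of the start serves for the end as well. The source of both energies and geometries is a neural network potential named OrbMol v2. Each axis has four flanking ring atoms, two on either side, and each flanking atom passes a partner on the opposite ring during the turn.

Case A is `c1(S(O)(=O)=O)c[c:7]([c:4](-[n:2]2[n:6]c(C)c3[c:5]2[n:1]c(nc3-c2c(Cl)n(-c3ccccc3)nc2C)N)[cH:3]c1)Cl`. Its axis N2-C4 links a nitrogen of a fused pyrazolopyrimidine to a benzene ring whose sulfonic acid group stands para to C4. N2 is bonded to both C5 and N6, a methyl group sits on the carbon beside N6, and N1 is a pyrimidine nitrogen bonded to C5 with an amino group on its other neighbouring carbon. A second pyrazole, carrying a phenyl, a methyl and a chlorine, hangs from the pyrimidine. Next to the axis of case A, C7 bears a chlorine, C3 bears a hydrogen, C5 belongs to a fused ring and N6 is bare. In the flat form of case A C5 lines up with C3, and N6 with C7. The twist about N2-C4 of case A is about 55° in the form it leaves, 0° in the transition structure and about 55° in the form it reaches. At the transition state, where C5 of case A meets C3, N1···H3 is down to 2.10 Å.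

Case B is `c1cc(c(F)cc1)-c1n2n[c:9]([O:15]Cc3n(ncn3)C)[c:10](-[c:14]3[c:16](Cl)ccc[cH:11]3)[c:13]2cnn1`. Its axis C10-C14 links a pyrazole carbon of a fused pyrazolotriazine to a benzene ring. O15 leads through a methylene group to a methyl-substituted triazole, and a fluorophenyl group sits on the triazine. Next to the axis of case B, C13 belongs to a fused ring, C9 bears an ether oxygen, C11 bears a hydrogen and C16 bears a chlorine. In the flat form of case B C9 lines up with C11, and C13 with C16. The angle between the two ring planes of case B reads 1° at the saddle point, against about 55° in the form it leaves and about 55° in the form it reaches. Where C9 of case B passes C11, O15···H11 closes to 1.94 Å at the saddle point.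

Case C is `c1cccc(c1)-c1[o:26][c:17]2c(c(c[c:24]([OH:18])[c:25]2-[c:22]2[c:21]([OH:23])cc3c([cH:20]2)ccc(o3)=O)O)c(=O)c1`. Its axis C25-C22 links the benzene ring of a chromone to the benzene ring of a coumarin. The chromone carries a phenyl group on the carbon beside its ring oxygen O26, which is bonded to C17, while C20 is bonded to a fusion carbon of the coumarin and H23 sits on the oxygen at C21. Next to the axis of case C, C17 belongs to a fused ring, C24 bears a hydroxy group, C20 bears a hydrogen and C21 bears a hydroxy group. At the saddle point C24 of case C faces C20 and C17 faces C21. The twist about C25-C22 of case C moves from about 70° through 3° at the saddle point to about 70°. At the transition state, where C24 of case C meets C20, O18···H20 is down to 1.87 Å. H23···O26 of case C goes from 2.8 Å in the form it leaves to 1.6 Å at the saddle point and to 2.8 Å in the form it reaches. The potential was built to copy ωB97M-V with def2-TZVPD.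

How do the barriers rank across the three axes? Barriers start from the starting form, as gas-phase electronic energy. The calculation yields a 4.9 kcal/mol barrier for case A and a 13.1 kcal/mol barrier for case B. The third profile passes through a saddle point 24.1 kcal/mol above the start for case C. Each barrier comes from one starting conformer only. The end of case A lies at 0.0 kcal/mol against the start, which counts as level. One saddle point was computed in each molecule, and others may exist. The step of case B ends 1.5 kcal/mol above its start. The molecules differ in more than the groups next to the axis. End minus start of case C comes to 0.4 kcal/mol, and the two count as level. Ranked by rising barrier: case A, case B, case C.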